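Question: how does `[C:1]1=[CH:8]C[O:6][CH:2]=1` rearrange to `C#C[C@H]1CO1`, what does the transition state look like, and what does the step cost?

Two bonds to O6 carry the change. C2-O6 breaks and C8-O6 forms. In the reactant, written with labels as `C1[O:6][CH:2]=[C:1]=[CH:8]1`, O6 is a member of a five-membered ring, bonded to C2 on one side and to an unlabelled methylene carbon on the other. C2, C1 and C8 stand in a row, with a double bond drawn on each side of C1, and C8 closes the ring to the same methylene carbon. In the product, `C1[O:6][C@H:8]1[C:1]#[CH:2]`, O6 is bonded to C8, so O6, C8 and the methylene carbon make up a three-membered ring. As drawn, C2-C1 rises to a triple bond, while C1-C8 drops to a single bond. The oxygen therefore changes its partner from one terminus of the three-carbon unit to the other, and O6, C2, C1 and C8 are the reacting atoms. What remains open is how long the two contacts of the oxygen are at the saddle point, which of them has changed further, and how high the barrier is.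

The data set of Grambow, Pattanaik and Green gives the saddle point and the energies at B97-D3/def2-mSVP: electronic energies in the gas phase, each side as the set optimised it. Ours, at B3LYP-D3(BJ)/def2-SVP on the set's geometries, are the bond orders (Wiberg, IAO basis), the IAO charges and any energy named at that level. The set checked that the motion of the imaginary mode fits the bonds that change, and it reports no path followed down from the saddle point. In the set the step runs the other way round, from the side told here as the product; the barrier at the set's level is counted from the set's own energies of the saddle point and of the side told here as the reactant.

At the saddle point the reacting atoms form a ring of four atoms. For the two contacts of O6, C2-O6 at the transition state, 1.95 Å, and C8-O6, 1.95 Å, are about the same. For reference, the optimised structures have C2-O6 at 1.35 Å in the reactant and C8-O6 at 1.45 Å in the product. Do equal lengths mean equal progress? The bond orders speak here: C2-O6 has made 65% of its change in bond order at the transition state, and C8-O6 has made 33% of its change in bond order. In the comparison of the two, at the transition state, C2-O6 is further along than C8-O6. The carbon chain shows a C2-C1 bond order of 2.13 at the transition state and a C1-C8 bond order of 1.28. Where does the saddle point stand between the two sides? By the computed measure, the two forming and breaking bonds have made 49% of their change in bond order on average, and the saddle point is central.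

Does the oxygen carry extra charge while it is held by two partial bonds? The calculation finds O6 with a charge of -0.27 e in the reactant and O6 with a charge of -0.47 e at the transition state.

Now the energies. The step has a barrier of 48.8 kcal/mol above the reactant. Comparing the two sides yields a reaction energy that comes to -8.5 kcal/mol. The way back has a reverse barrier of 57.3 kcal/mol above the product.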